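Student: How high is the barrier when the formyl group in this molecule changes places, and how closely could somebody have estimated it from the drawings alone?

Let us be clear about what the forecaster could see. It had the drawn reactant `[H]/N=[C:4]([CH:2]=O)\[C:8](C)=[N:9]\N`, the drawn product `C[C:8]([N:9](N)[CH:2]=O)=[C:4]=N`, the list of bonds that change, and the method to be used. It had no geometry, no energy and no other number of the calculation.

The drawings themselves say this much. In the reactant the formyl carbon C2 is bonded to the imine carbon C4, and C4 is bonded to C8, which carries a methyl group and the hydrazone nitrogen N9. In the product C2 sits on N9. So C2-N9 forms and C4-C2 breaks. The four atoms C2, C4, C8 and N9 make up a ring of four atoms at the transition state.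

Now the reasoning of the forecaster. The forecaster pictured C2 bound in part to both C4 and N9 inside that small ring. It reasoned that the ring would allow only poor orbital overlap. The forecaster thought that the lone pair on N9 could attack the polarised carbonyl carbon, and that this should help somewhat. It reasoned that breaking a carbon-carbon bond to an imine carbon would be costly all the same, so it expected a high barrier. For the geometry, the forecaster expected the new bond to be fairly well formed and the breaking bond to be stretched. The forecaster judged that the two partial bonds would be of similar length, so that the bridging carbon should sit almost symmetrically between its two neighbours. The forecaster concluded that the transition state would be central.

Then the calculation. At the saddle point it gives C2-N9 at 1.62 Å and C4-C2 at 1.99 Å at the transition state. The two partial bonds thus differ more in length than the forecaster expected, with C2 sitting less symmetrically, nearer to N9. A word on the quantities that come next: the bond orders are of Wiberg's kind, in the IAO basis and the charges are IAO charges, at B3LYP-D3(BJ)/def2-SVP on the data set's geometries. The calculation finds C2-N9 with a bond order of 0.72 at the transition state and C4-C2 with a bond order of 0.40. On how much of its change each has made: C2-N9 has made 59% of its change in bond order, and C4-C2 has made 60% of its change in bond order. The two other ring bonds appear as C4-C8 with a bond order of 1.33 and C8-N9 with a bond order of 1.35.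

Now we need energies, and with them a convention: unless something else is named, an energy here is an electronic energy at B3LYP-D3/TZVP in the gas phase, and a barrier is counted from the reactant as the data set optimised it on its own. The saddle point and the energies, at B3LYP-D3/TZVP, come from the RGD1 data set, which assigned the saddle point to this reaction with a trained classifier and reports no path followed from it at a DFT level; ours, on the data set's geometries, are the bond orders and charges, at B3LYP-D3(BJ)/def2-SVP. For the forward direction the calculation gives a barrier of 64.6 kcal/mol in electronic energy at B3LYP-D3/TZVP in the gas phase (above the reactant as the data set optimised it on its own). Between the two sides it gives a reaction energy of 7.7 kcal/mol in electronic energy at B3LYP-D3/TZVP in the gas phase (between the molecules of the two sides, each as the data set optimised it on its own). For the way back it gives a 56.9 kcal/mol reverse barrier in electronic energy at B3LYP-D3/TZVP in the gas phase (above the product as the data set optimised it on its own).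

That leaves your second question, which I take item by item. On the forming bond: the blind forecast of 1.85 Å for C2-N9 at the transition state is 0.23 Å longer than the calculated value. On the breaking bond: the forecast of 1.95 Å for C4-C2 is 0.04 Å shorter than the calculated value and counts as a hit. On the look of the saddle point: the blind forecast that the transition state would be central holds: the saddle point is central. On the barrier: the blind forecast of 48.0 kcal/mol for the barrier in electronic energy at B3LYP-D3/TZVP in the gas phase (above the reactant as the data set optimised it on its own) lies 16.6 kcal/mol under the calculated value.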